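Start with what you can read off the drawing, where the reacting atoms carry their labels: `CS(=O)(=O)[N:1]=[N+:8]=[N-:7].O=[N+]([O-])[CH:9]=[CH2:3]>>CS(=O)(=O)[N:1]1[N:8]=[N:7][C@H:9]([N+](=O)[O-])[CH2:3]1`. What do you see on the left? N1 carries the methanesulfonyl group, N8 stands in the middle of a chain of three nitrogens, and N7 is the terminal atom of that chain. As drawn, N8 has a formal plus charge and N7 a formal minus charge. And in the other reactant? Two carbons, C9 and C3, are joined by a double bond. C9 carries the nitro group and one hydrogen, and C3 is a methylene end with two hydrogens.

As drawn, from left to right, this step is a 1,3-dipolar cycloaddition of an azide to an alkene.

What has to change? Compare the two sides atom by atom. Two bonds form: N1-C3 joins the nitrogen that bears the sulfonyl group to the methylene end, and N7-C9 joins the terminal nitrogen to the carbon that bears the nitro group. In the drawing, N1-N8 drops to a single bond, and so does C3-C9. N8 and N7 are drawn with a double bond on both sides of the arrow. The product carries a five-membered ring of three nitrogens and two carbons. Are the substituents touched? The methanesulfonyl group stays on N1 and the nitro group stays on C9, which is now a stereocentre as drawn.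

You need two conventions before any number comes in. For the energies, here the level is B3LYP-D3(BJ)/def2-SVP in the gas phase, energies are told in electronic energy and a barrier is measured from the complex of the two partners, save where something else is named. Likewise, by bond order is meant the Wiberg bond order in the IAO basis.

Now keep your eye on two pairs of atoms, N1 with C3 and N7 with C9. The point at 25% of the stretch of the path in which the bonds change has an electronic energy at B3LYP-D3(BJ)/def2-SVP in the gas phase of 16.2 kcal/mol above the complex of the two partners, with 2.26 Å for N1-C3 (bond order 0.16), 2.51 Å for N7-C9 (0.10).

Where does the transition state lie? The transition state lies at 48% of the stretch of the path in which the bonds change.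

How far have the bond changes come there? Judged by how far the bond changes have come at the transition state, 37% on average (under 40% early, over 60% late), the transition state is early; the per cent of the stretch says where it lies on the way, which is another measure.

How high does the path climb? The calculation gives a 20.9 kcal/mol barrier at B3LYP-D3(BJ)/def2-SVP in the gas phase, in electronic energy, above the complex of the two partners. Beside it stands a 24.3 kcal/mol barrier at ωB97M-V/def2-TZVP//B3LYP-D3(BJ)/def2-SVP in the gas phase, in electronic energy, above the complex of the two partners.

The path has a single stage.

Back to N1 and C3, and to N7 and C9. The point at 49% of the stretch of the path in which the bonds change has an electronic energy at B3LYP-D3(BJ)/def2-SVP in the gas phase of 20.9 kcal/mol above the complex of the two partners, with 2.00 Å for N1-C3 (bond order 0.43), 2.23 Å for N7-C9 (0.33).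

From the point at 49% of that stretch the energy has 34.3 kcal/mol yet to fall to the minimum at the product end of the path. The step has a -13.4 kcal/mol reaction energy at B3LYP-D3(BJ)/def2-SVP in the gas phase, in electronic energy, between the minima at the two ends of the path.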